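`CCC[C:9](/[CH:8]=[CH:3]\[CH:6]=[CH:1]\C)=[C:2]=O`

How does this open chain close to a ring, and how high is the climb on the way?

Good question; let us start from the drawing and take it slowly. C2 is the ketene carbon: it carries the oxygen and has a double bond to C9. C9 carries a propyl group and has C8 as its other neighbour, the start of a chain that runs on through C3 and C6 to C1. Within that chain C8 and C3 share a double bond, as do C6 and C1, with a single bond between C3 and C6. C1, at the end of the chain, carries a methyl group and one hydrogen. The reaction as drawn is `CCC[C:9](/[CH:8]=[CH:3]\[CH:6]=[CH:1]\C)=[C:2]=O>>CCC[C:9]1=[CH:8][CH:3]=[CH:6][C@@H:1](C)[C:2]1=O`.

The step drawn here, read from left to right, is a six-electron ring closure of a dienylketene to a cyclohexa-2,4-dienone.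

Now compare the two sides atom by atom. The one new bond is C2-C1, and it forms between the ketene carbon and the methyl-bearing end of the chain. C2-C9 drops to a single bond, and so do C8-C3 and C6-C1. C9-C8 rises to a double bond, and so does C3-C6. The propyl group stays on C9, and C1 keeps its methyl group and its hydrogen. Counted around the product, the ring has six members.

To follow these changes we need one convention: by bond order is meant the Wiberg bond order in the IAO basis, by charge the IAO charge. Along the path the bonds change in one stage.

Where does the transition state lie? The transition state lies at 38% of the stretch of the path in which the bonds change.

And how far has the bond change come there? Judged by how far the bond change has come at the transition state, 25% (under 40% early, over 60% late), the transition state is early; the per cent of the stretch says where it lies on the way, which is another measure.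

To put heights on this we need a second convention: unless something else is named, an energy here is an electronic energy at B3LYP-D3(BJ)/def2-SVP in the gas phase, and a barrier is counted from the minimum at the reactant end of the path.

How high is the transition state? The climb to it comes out as a barrier of 4.9 kcal/mol at B3LYP-D3(BJ)/def2-SVP in the gas phase, in electronic energy, above the minimum at the reactant end of the path. Beside it stands a barrier of 8.5 kcal/mol at ωB97M-V/def2-TZVP//B3LYP-D3(BJ)/def2-SVP in the gas phase, in electronic energy, above the minimum at the reactant end of the path.

Now take the atoms C2 and C1 again. The point at 50% of the stretch of the path in which the bonds change has an electronic energy at B3LYP-D3(BJ)/def2-SVP in the gas phase of 3.6 kcal/mol above the minimum at the reactant end of the path, with 2.10 Å for C2-C1 (bond order 0.42).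

Where along the way does C2-C1 reach the midpoint of its change? C2-C1 has made half of its change by 55% of the stretch of the path in which the bonds change.

Stay with C2-C1 as the ring closes. The point at 95% of the stretch of the path in which the bonds change has an electronic energy at B3LYP-D3(BJ)/def2-SVP in the gas phase of 18.6 kcal/mol below the minimum at the reactant end of the path, with 1.65 Å for C2-C1 (bond order 0.89).

The path goes on beyond the point at 95% of that stretch: the energy there is still 11.8 kcal/mol above the minimum at the product end of the path. The step as a whole comes out with a reaction energy of -30.4 kcal/mol at B3LYP-D3(BJ)/def2-SVP in the gas phase, in electronic energy, between the minima at the two ends of the path.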